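The two reactants are `[CH:3]#[C:2][N:6]=[CH2:4]` and `C[O:8][CH2:9][CH3:11]`. In the first, a terminal alkyne carbon, C3, is bonded to C2, which is bonded to N6, and N6 carries a double bond to the methylene carbon C4. In the second, the oxygen O8 bears a methyl group on one side and an ethyl group on the other, made of C9, which is attached to O8, and C11, which holds H11. The products are `[CH2:11]=[CH2:9]` and `C[O:8][CH2:4][N:6]=[C:2]=[CH2:3]`.

Set side by side, the drawings fix the bookkeeping. H11-C3 forms and O8-C4 forms, while C11-H11 breaks and C9-O8 breaks. C9-C11 rises to a double bond. C4-N6 drops to a single bond, N6-C2 rises to a double bond and C2-C3 drops from a triple to a double bond. The reacting atoms close a ring of eight at the saddle point.

What would one expect of this ring from the structures alone? The forecaster reasoned that a ring of this size should cost little to close. It thought the electron count of the cyclic array to be of the unfavourable kind, and it judged the ether carbon-oxygen bond to be strong and unactivated. The forecaster held that ethers should be poor partners in such transfers and that the alkyne carbon should take up hydrogen only reluctantly, so a barrier above that of ordinary ene-type steps was expected. On geometry, the forecaster pictured the hydrogen somewhere near the middle between its two carbons. The carbon-oxygen bond was expected to be strongly stretched, because the forecaster thought that the oxygen must pull away from its carbon to reach the imine carbon. The forecaster argued that such a stretch should remove the greater share of that bond, whereas the hydrogen should keep a good share of its original bonding.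

The geometry of the saddle point comes next. For the four bonds that form or break, the calculation gives 1.66 Å for H11-C3 and 1.54 Å for O8-C4 and 1.23 Å for C11-H11 and 1.99 Å for C9-O8 at the transition state. The hydrogen thus lies closer to C11, and further from C3, than in the forecaster's picture of it near the middle. On the breaking bond to hydrogen: the forecast of 1.30 Å for C11-H11 came out 0.07 Å too long, which counts as a hit. On the breaking bond to oxygen: the forecast of 2.05 Å for C9-O8 came out 0.06 Å too long, which counts as a hit.

Lengths of different kinds of bond are hard to set against each other, and bond orders serve that purpose; the bond orders are of Wiberg's kind, in the IAO basis and the charges are IAO charges, at B3LYP-D3(BJ)/def2-SVP on the data set's geometries. For the two breaking bonds the calculation finds that the bond order of C9-O8 at the transition state, 0.37, is smaller than that of C11-H11, 0.64. As shares of the whole change, C11-H11 has made 34% of its change in bond order at the transition state, and C9-O8 has made 62% of its change in bond order. On which of the two is further along: the blind forecast that C9-O8 would be further along than C11-H11 at the transition state holds: at the transition state, C11-H11 is less advanced than C9-O8. For the two forming bonds the calculation gives a like contrast: O8-C4 has made 79% of its change in bond order at the transition state, and H11-C3 has made 26% of its change in bond order. Across the two pairs, at the transition state, C11-H11 is less advanced than O8-C4, and at the transition state, C9-O8 is further along than H11-C3. Where does the saddle point stand between the two sides? By the calculation, on average the four forming and breaking bonds stand at 50% of their change in bond order at the transition state, and this is a central transition state. The skeleton between the two ends of the first reactant can be read in the same picture, where the calculation gives a bond order of 1.13 for C4-N6 at the transition state, a bond order of 1.57 for N6-C2 and a bond order of 2.25 for C2-C3. In the ethyl fragment it gives a bond order of 1.30 for C9-C11.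

How is charge spread over the hydrogen and its two carbons? The calculation puts 0.20 e on H11, -0.41 e on C11 and -0.45 e on C3.

The energies remain, and a word on conventions is due: energies are given in electronic energy at B3LYP-D3/TZVP in the gas phase, unless something else is named, and a barrier is counted from the separate reactants, each as the data set optimised it on its own. The energies are the RGD1 data set's own, at B3LYP-D3/TZVP; the set assigned the saddle point to this reaction with a trained classifier and reports no path followed from it at a DFT level; bond orders and charges are ours, at B3LYP-D3(BJ)/def2-SVP on the data set's geometries. For the forward direction the calculation gives a barrier of 50.8 kcal/mol in electronic energy at B3LYP-D3/TZVP in the gas phase (above the separate reactants, each as the data set optimised it on its own). On this height, the blind forecast of 48.0 kcal/mol for the barrier in electronic energy at B3LYP-D3/TZVP in the gas phase (above the separate reactants, each as the data set optimised it on its own) came out 2.8 kcal/mol too low. Between the two sides the calculation gives a reaction energy of -13.4 kcal/mol in electronic energy at B3LYP-D3/TZVP in the gas phase (between the molecules of the two sides, each as the data set optimised it on its own). For the way back it gives a reverse barrier of 64.2 kcal/mol in electronic energy at B3LYP-D3/TZVP in the gas phase (above the separate products, each as the data set optimised it on its own).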